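The molecule is `Cc1ccc(-c2c[c:7]([NH:5][C:2](=[O:1])[c:6]3ccc(F)c[cH:4]3)[nH]n2)cc1`. From the methyl group at the far end, the structure runs through a benzene ring to a pyrazole, whose carbon C7 stands beside the ring nitrogen that carries hydrogen. C7 is bonded to the amide nitrogen N5, which holds H5, and N5 is bonded to the carbonyl carbon C2, which holds O1 and, through C6, a fluorophenyl ring. The moving part is C2-N5. The step is a turn around the bond from carbon to nitrogen in an N-aryl amide. The side of O1 is held by H5 before the turn and by C7 after the turn. The neural network potential OrbMol v2 produced the energies and structures.

The forecaster, given a note on the starting form, the drawing and the kind of step but no number, read the start as the less favoured cis amide, with C7 opposite O1 and the pyrazole crowded against the fluorophenyl ring. It took the end for the usual trans amide, where the hydrogen on the ring nitrogen beside C7 could reach O1 in a hydrogen-bonded contact, and it placed that end well below the start. The barrier was therefore to be counted from the higher well, which in its thinking made it smaller than the usual amide figure. Rotation had to break the donation from the nitrogen lone pair into the carbonyl, a donation it judged already weakened, since the pyrazole competed for that pair and the fluorobenzoyl ring conjugated with the carbonyl. It also allowed for some twisting in the start being relieved on the way up. At the saddle it pictured N5 going pyramidal, with its lone pair roughly perpendicular to the carbonyl system and C2-N5 losing its partial double character until it was almost a single bond. The acyl carbon, it reasoned, kept its conjugation with the fluorophenyl ring, and it settled its bond length on that ground.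

The scale is gas-phase electronic energy, from the first minimum, unless noted. The turn carries a barrier of 12.2 kcal/mol in electronic energy. The path was traced from one starting conformer. On the barrier in electronic energy the forecaster named 12.5 kcal/mol, which is 0.3 kcal/mol too high. End minus start comes to 0.0 kcal/mol in electronic energy, and the two count as level. With this method and these conformers, the end lies higher relative to the start than the forecaster had placed it. The free energy of the step at 298 K comes to -0.7 kcal/mol. The same step has a free energy barrier of 12.0 kcal/mol at 298 K and one atmosphere (Grimme's treatment of low modes). OrbMol v2 was fitted to ωB97M-V in def2-TZVPD. C2-N5 moves from 1.39 Å before the turn to 1.45 Å in the transition state and to 1.38 Å after the turn. The guess of 1.44 Å for the axis at the transition state turned out 0.01 Å too short. The sum of the three bond angles at N5 goes from 354° before the turn to about 335° at the saddle point and to 359° after the turn. Before the turn the torsion O1-C2-N5-H5 is about -5°, at the transition state 67°, after the turn about -170°. The torsion O1-C2-N5-C7 reads -57° in the transition structure, against about -155° before the turn and about 0° after the turn. At the transition state H5 and C7 straddle the carbonyl plane and lean toward O1. C2-C6 passes from 1.50 Å before the turn to 1.48 Å at the saddle and to 1.50 Å after the turn. The departure from flat about C2-C6 reads about 5° in the transition state, against about 30° before the turn and about 30° after the turn. The group joined through C7-N5 turns as well. Only one of the two paths over the top was followed.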